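A: The forecaster thought first of a hydrogen hopping across one edge of the three-membered ring. The starting molecule is `N#C[C@H]1C[C@H:4]2C[N:3]21`, a bicycle in which a three-membered ring and a four-membered ring share the bond between C4 and N3. The cyano group hangs on a carbon of the four-membered ring.

B: Which bonds are at stake?

A: C4-H4 breaks and N3-H4 forms. The drawn result is `N#C[C@H]1C[C-:4]2C[NH+:3]21`, with a formal negative charge on C4 and a formal positive charge on N3. The labelled equation is `N#C[C@H]1C[C@H:4]2C[N:3]12>>N#C[C@H]1C[C-:4]2C[NH+:3]12`.

B: What did the forecaster make of that product?

A: The forecaster reasoned that the cyano group stands too remote from C4 to spread the new negative charge. It thought that the carbanion would be held only by the positive nitrogen next door. The forecaster argued that the separated charges would find no support from any surroundings, so the product should lie high above the start.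

B: And the passage itself?

A: The forecaster pictured H4 bridging C4 and N3, so that the three reacting atoms would make a ring of three. It reasoned that the hydrogen would overlap poorly with both partners there, and that the rigid bicycle could not give way to help. The forecaster concluded that a costly passage and a costly product should mean a very high barrier.

B: Where on the way would the saddle point stand?

A: The forecaster inferred that a transition state before such a product should look like that product. It expected the bond from carbon to hydrogen to be stretched and the bond from nitrogen to hydrogen to be near its final length.

B: Then the geometry. What are the reference lengths?

A: The calculation gives C4-H4 at 1.09 Å at the reactant end of the path, and it gives N3-H4 at 1.02 Å at the product end of the path. Between these ends the saddle point shows lengths of 1.23 Å for N3-H4 and 1.37 Å for C4-H4 at the transition state.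

B: Distances are one measure. How far have the bonds themselves changed?

A: A convention is needed for that: by bond order is meant the Wiberg bond order in the IAO basis, by charge the IAO charge, at B3LYP-D3(BJ)/def2-SVP. The calculation then gives a bond order of 0.47 for N3-H4 at the transition state and a bond order of 0.42 for C4-H4. As for progress, on average the two forming and breaking bonds stand at 54% of their change in bond order.

B: Does the shared ring bond take part?

A: The calculation finds a bond order of 0.72 for C4-N3. Regarding the course of events, along the path the bonds change in one stage, and the calculation puts a synchronicity of 0.97 at the transition state.

B: Does charge already build up on the carbon?

A: The calculation has C4 with a charge of -0.03 e at the reactant end of the path. At the saddle point it has C4 with a charge of -0.19 e at the transition state and H4 with a charge of 0.24 e.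

B: Now the energies. On what footing?

A: For everything that follows, the level is M06-2X/def2-TZVP//B3LYP-D3(BJ)/def2-SVP in the gas phase and the energies are given in electronic energy, unless something else is named; a barrier is counted from the minimum at the reactant end of the path. The calculation gives a reaction energy of 49.6 kcal/mol in electronic energy between the minima at the two ends of the path at M06-2X/def2-TZVP//B3LYP-D3(BJ)/def2-SVP in the gas phase.

B: And the height of the climb?

A: The calculation yields a barrier of 64.2 kcal/mol in electronic energy above the minimum at the reactant end of the path at M06-2X/def2-TZVP//B3LYP-D3(BJ)/def2-SVP in the gas phase.

B: Take the guesses one at a time, the barrier to begin with.

A: On the height, the blind forecast of 75.0 kcal/mol for the barrier in electronic energy above the minimum at the reactant end of the path at M06-2X/def2-TZVP//B3LYP-D3(BJ)/def2-SVP in the gas phase came out 10.8 kcal/mol too high.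

B: The place of the saddle point?

A: On that, the blind forecast that the transition state would be late does not hold: this is a central transition state.

B: The two distances?

A: For the bond to nitrogen, the blind forecast of 1.25 Å for N3-H4 at the transition state came out 0.02 Å too long, which counts as a hit. For the bond to carbon, the forecast of 1.35 Å for C4-H4 came out 0.02 Å too short, which counts as a hit.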